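In `CC(C)(C)[C:8](/[CH:1]=[CH:7]\[O:2][SiH:3](C)C)=[O:9]>>CC(C)(C)/[C:8](=[CH:1]/[CH:7]=[O:2])[O:9][SiH:3](C)C` the bond to be made is O9-Si3 and the bond to be broken is O2-Si3. As drawn, from left to right, this step is a 1,5-shift of a silyl group between the two oxygens of a silyl enol ether of a 1,3-dicarbonyl compound.

The reactant is a single neutral molecule, and its reacting atoms form an open chain. C8 is a carbonyl carbon: it holds O9 by a double bond, bears a tert-butyl group, and has its remaining bond to C1. C1 and C7 each carry one hydrogen and are joined by a double bond. C7 also bears O2, and O2 is singly bonded to Si3. Si3 completes its four bonds with one hydrogen and two methyl groups. As drawn, C8 and O2 stand on the same side of the double bond between C1 and C7. The two oxygens are linked through three carbon atoms, C8, C1 and C7, and O9 is bonded to C8 alone.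

One bond forms and one breaks: O9-Si3 is the new bond, and O2-Si3 is lost. Four further bonds along the chain change their order. C8-C1 rises to a double bond, and C7-O2 rises to a double bond. O9-C8 drops to a single bond, and C1-C7 drops to a single bond. The hydrogen and the two methyl groups remain on Si3, the tert-butyl group remains on C8, and C1 and C7 each keep their hydrogen.

The product is again a silyl enol ether, now with O9 as its silylated oxygen, and C7 and O2 are an aldehyde group. As drawn, O9 and C7 stand on the same side of the new double bond between C8 and C1.

Counted from the reactant at its lowest located minimum; in this class one molecule passes through the saddle point; all at B3LYP-D3(BJ)/def2-SVP, geometries and harmonic frequencies too, as an ideal gas at 298.15 K and 1 atm. A Gibbs free energy of activation adds to the electronic barrier the changes in zero-point energy, thermal enthalpy and, times minus the temperature, entropy. 8.7 kcal/mol in electronic energy, 9.8 kcal/mol in free energy: a correction of +1.1 kcal/mol. The entropy term alone comes to +1.9 kcal/mol: a single molecule keeps its translation and nearly all its rotation on the way to the saddle point. In the 106 reactions counted for this class the median correction is +1.2 kcal/mol, four in five from +0.4 kcal/mol to +2.2 kcal/mol; here it lies inside that range. For a further reaction of the class: its electronic barrier plus 1.2 kcal/mol, margin 1.0 kcal/mol: enough in at least four of five counted reactions. Here: 9.9 kcal/mol by the sum, 9.8 kcal/mol by the calculation: 0.1 kcal/mol apart, inside the margin.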